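The bonds to make and break in `c1ccc([Se:3]c2ccccn2)nc1.FC(F)(F)[C:9](=[O:2])[O:7][OH:1]>>c1ccc([Se:3](c2ccccn2)=[O:1])nc1.FC(F)(F)[C:9]([OH:2])=[O:7]` are these: Se3-O1 and H1-O2 form, O1-H1 and O1-O7 break. The step drawn here, read from left to right, is an oxidation of a selenide to the selenoxide by a peracid. Partner A is `c1ccc([Se:3]c2ccccn2)nc1`, which bears Se3, and partner B is `[O:2]=[C:9]([O:7][OH:1])C(F)(F)F`, which bears O1, O2, O7, H1 and C9.

Look at the drawing. Se3 carries two pyridine rings, each joined through the ring carbon next to the nitrogen. On the other molecule, O1 carries H1 and is tied to O7, O7 sits on C9, and C9 carries the double-bonded O2 and a trifluoromethyl group. So O1 has to leave O7 for Se3, and H1 has to cross from O1 to O2. That leaves a practical list of questions. Does the oxygen go over while the hydrogen stays put, or do both move as separate events? Which partner gives up electrons? What does it cost to bend each partner into shape?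

Begin at the saddle point, which has a single imaginary frequency of 304i cm-1. The optimised structure has Se3-O1 at 2.47 Å and H1-O2 at 1.89 Å and O1-H1 at 0.99 Å and O1-O7 at 1.68 Å at the transition state. The reacting oxygen started out with an O1-O7 distance of 1.43 Å at the reactant end of the path and an O1-H1 distance of 1.00 Å. For what comes next, bond orders are Wiberg bond orders in the IAO basis and charges are IAO charges, at B3LYP-D3(BJ)/def2-SVP.

How far has each bond come? In this structure, Se3-O1 has made 23% of its change in bond order at the transition state, and O1-O7 has made 33% of its change in bond order. The hydrogen is a different matter: O1-H1 has made -6% of its change in bond order. On C9, the same structure has O7-C9 with a bond order of 1.27 and C9-O2 with a bond order of 1.68. Now the sequence: along the path O1-O7 changes before O1-H1, and along the path O1-H1 lags behind Se3-O1. Along the path H1-O2 and O1-H1 change together. Along the path the bonds change in one stage, and the transition state is early.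

What actually moves in the vibration that crosses the saddle? In that mode, O1-O7 makes up 51% of the stretching of the four forming and breaking bonds in the imaginary mode, and Se3-O1 makes up 46% of the stretching of the four forming and breaking bonds in the imaginary mode.

Which partner gives electrons? Of the two orbital pairings, the gap from the HOMO of partner A to the LUMO of partner B at B3LYP-D3(BJ)/def2-SVP, 4.1 eV, is smaller than the gap from the HOMO of partner B to the LUMO of partner A at B3LYP-D3(BJ)/def2-SVP, 7.5 eV. Selenium starts with a charge of 0.23 e on Se3 at the reactant end of the path and reaches a charge of 0.40 e on Se3 at the transition state. On partner B, the calculation has a charge of -0.16 e on O7 at the reactant end of the path and a charge of -0.25 e on O7 at the transition state.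

How high is the climb? Energies are given in electronic energy at M06-2X/def2-TZVP//B3LYP-D3(BJ)/def2-SVP in the gas phase and a barrier is counted from the complex of the two partners, unless something else is named. The calculation gives a barrier of 17.4 kcal/mol at M06-2X/def2-TZVP//B3LYP-D3(BJ)/def2-SVP in the gas phase, in electronic energy, above the complex of the two partners.

What goes into bending the partners? The electronic distortion energy of partner B at B3LYP-D3(BJ)/def2-SVP in the gas phase, 13.1 kcal/mol, is larger than that of partner A, 2.5 kcal/mol. Against that stands an electronic interaction energy of -16.5 kcal/mol between the two distorted partners at the transition state at B3LYP-D3(BJ)/def2-SVP in the gas phase.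

Where does the step end? The path closes with a -43.9 kcal/mol reaction energy at M06-2X/def2-TZVP//B3LYP-D3(BJ)/def2-SVP in the gas phase, in electronic energy, between the minima at the two ends of the path. M06-2X/def2-TZVP puts the barriers of this class too high, and here B3LYP-D3(BJ)/def2-SVP happens to be the better guide: in the gas phase it gives this step an electronic barrier of 10.8 kcal/mol above the complex of the two partners.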